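`[H]/[N:8]=[C:6](\N)[C:2]1(O)N[C:5]1(C)[OH:3]`

Three bonds have to be dealt with by name: N8-H3 forms, O3-H3 breaks, and C2-C5 breaks. The starting structure is `[H]/[N:8]=[C:6](\N)[C:2]1(O)N[C:5]1(C)[OH:3]`. In it C2 and C5 share a three-membered ring with a nitrogen atom, C5 carries a methyl group and the hydroxyl group O3-H3, and C2 carries the amidine carbon C6 with its imine nitrogen N8. In the product `C[C:5](N[C:2](O)=[C:6](N)[NH2:8])=[O:3]` the small ring is open. C5-O3 rises to a double bond, C2-C6 rises to a double bond, and C6-N8 drops to a single bond. At the transition state the reacting atoms form a ring of six atoms.

How high is the barrier for this shift of H3 and opening of the ring? How long does a population of the starting molecule last against it? The convention for the energy has to be fixed at this point: what follows is free energy (low modes after Grimme, 1 M) at ωB97M-V/def2-TZVP on geometries from B3LYP-D3(BJ)/def2-SVP in the gas phase wherever nothing else is named, with each barrier counted from the minimum at the reactant end of the path. The computed path shows a barrier in free energy (low modes after Grimme, 1 M) above the minimum at the reactant end of the path at ωB97M-V/def2-TZVP//B3LYP-D3(BJ)/def2-SVP in the gas phase that comes to 11.7 kcal/mol.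

What does such a barrier say about time? A rate constant here is what transition state theory gives for a free-energy barrier at one temperature, for the gas phase. A half-life is the time after which half of the starting molecules are left at that rate constant. Transition state theory delivers an Eyring rate constant of 4.2 x 10^-1 s-1 at 195 K (-78 °C), from the free energy (low modes after Grimme, 1 M) barrier carried to that temperature. That rate constant yields a half-life of 1.6 s at 195 K (-78 °C), from the free energy (low modes after Grimme, 1 M) barrier carried to that temperature. Such a time is counted in seconds. How firmly can these figures be held? None of these times is sharper than the barrier behind it, and a barrier at this level may be off by 3 to 5 kcal/mol, which at room temperature is a factor of about 160 to 4,600 in rate.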